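The forecaster could see the two reacting structures, the bonds that change, the level and the medium, and it could see no number of the calculation. Partner A is `[CH2:3]=[NH+:9][CH-:2]C`, which bears C2, C3 and N9, and partner B is `N[C@@H:8]1[CH2:7]O1`, which bears C7 and C8. Partner B is a three-membered ring of one oxygen, C7 and C8, and C8 bears an amino group. In partner A, N9 stands between C2 and C3, and C2 bears a methyl group. C8-C2 and C7-C3 form, C8-C7 breaks, and a ring of six atoms closes.

What should such a step cost? The forecaster reasoned that it could not be as easy as an ordinary cycloaddition onto an alkene, because a carbon-carbon single bond had to be broken. The forecaster judged partner A very reactive and still expected a barrier above that of such an alkene addition.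

How long should the changing bonds be? The forecaster argued that the amino group and the ring oxygen would stabilise a cationic C8 once C8-C7 stretched. It reasoned that C2 should therefore attack at C8. The forecaster expected C8-C2 to be shorter than the contact of a typical early cycloaddition, because bond formation there was thought to drive the cleavage. It expected C8-C7 to be substantially lengthened and still short of full separation.

And the look of the transition state? The forecaster concluded that the forming and breaking bonds would each stand about midway, so that the transition state would be central.

Now to the calculation, and to the shape of the path. The path runs in one stage, and its saddle point has a single imaginary frequency of 603i cm-1. C8-C7 makes up 48% of the stretching of the three forming and breaking bonds in the imaginary mode, while C7-C3 makes up 37% of the stretching of the three forming and breaking bonds in the imaginary mode and C8-C2 makes up 15% of the stretching of the three forming and breaking bonds in the imaginary mode.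

Next, the distances at that saddle point. The ring closure leaves C8-C2 measuring 1.55 Å at the product end of the path, and the optimised structure of the saddle point has C8-C2 measuring 2.46 Å at the transition state. The forecast of 2.15 Å for C8-C2 was 0.31 Å too short.

The three-membered ring of partner B starts with C8-C7 measuring 1.46 Å at the reactant end of the path, and the saddle point has C8-C7 measuring 1.79 Å at the transition state. On this same bond, the forecast of 2.05 Å for C8-C7 was 0.26 Å too long. The saddle point also holds C7-C3 measuring 2.17 Å, against C7-C3 measuring 1.53 Å at the product end of the path.

Bond orders are Wiberg bond orders in the IAO basis and charges are IAO charges, at B3LYP-D3(BJ)/def2-SVP. In those terms the saddle point has C8-C2 with a bond order of 0.28 at the transition state, C7-C3 with a bond order of 0.39 and C8-C7 with a bond order of 0.59. Within partner A, the two carbon-nitrogen bonds appear as C2-N9 with a bond order of 1.31 and C3-N9 with a bond order of 1.26. Measured against the whole change, C8-C2 has made 30% of its change in bond order, C7-C3 has made 39% of its change in bond order and C8-C7 has made 41% of its change in bond order. C8-C7 and C7-C3 are about equally far along at the transition state. On average the three forming and breaking bonds stand at 37% of their change in bond order at the transition state. The blind forecast that the transition state would be central does not hold: the transition state is early.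

Does charge pass between the partners at this point? Partner A has given up 0.17 e of charge at the transition state, and partner B has taken up 0.17 e of charge at the transition state. On partner A, the path starts with a charge of -0.42 e on C3 at the reactant end of the path and reaches a charge of -0.25 e on C3 at the transition state. The other carbon of partner A starts with a charge of -0.17 e on C2 at the reactant end of the path and reaches a charge of -0.10 e on C2 at the transition state.

The energies come next. Unless something else is named, an energy here is an electronic energy at ωB97M-V/def2-TZVP on geometries from B3LYP-D3(BJ)/def2-SVP in the gas phase, and a barrier is counted from the separated molecules.

Which pair of orbitals stands closer? Partner A has the HOMO of partner A at -4.0 eV at B3LYP-D3(BJ)/def2-SVP, and partner B has the LUMO of partner B at 1.6 eV at B3LYP-D3(BJ)/def2-SVP. The gap from the HOMO of partner B to the LUMO of partner A at B3LYP-D3(BJ)/def2-SVP, 7.0 eV, is larger than the gap from the HOMO of partner A to the LUMO of partner B at B3LYP-D3(BJ)/def2-SVP, 5.6 eV.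

What does it cost to bring each partner into its shape at the saddle point? The electronic distortion energy of partner A at B3LYP-D3(BJ)/def2-SVP in the gas phase, 15.0 kcal/mol, is smaller than that of partner B, 42.5 kcal/mol. Next comes an electronic interaction energy of -15.5 kcal/mol between the two distorted partners at the transition state at B3LYP-D3(BJ)/def2-SVP in the gas phase.

How high is the climb, then? Keeping the structures of the saddle point and of the minima on both sides as B3LYP-D3(BJ)/def2-SVP gave them, the barrier in electronic energy above the separated molecules in the gas phase is 41.9 kcal/mol at B3LYP-D3(BJ)/def2-SVP, 47.3 kcal/mol at M06-2X/def2-TZVP and 46.9 kcal/mol at ωB97M-V/def2-TZVP. The blind forecast of 32.0 kcal/mol for the barrier in electronic energy above the separated molecules at ωB97M-V/def2-TZVP//B3LYP-D3(BJ)/def2-SVP in the gas phase was 14.9 kcal/mol too low.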